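Look first at what is drawn, and ask what sits on the reacting atoms. Both reactions use the same partner, `c1ccc([N-:8][N+:7]#[CH:5])cc1`, with a phenyl group on N8 and a hydrogen on C5. The alkene is `CNC(=O)[CH:2]=[CH2:4]` in the methylcarbamoyl member and `C1CC1[CH:2]=[CH2:4]` in the cyclopropyl member. In both alkenes C4 is a plain methylene end, and C2 carries the one group that varies. Where does that group stand, then? Directly on an atom at which a new bond forms. You can follow this in the methylcarbamoyl reaction as drawn, `c1ccc([N-:8][N+:7]#[CH:5])cc1.CNC(=O)[CH:2]=[CH2:4]>>CNC(=O)[C@H:2]1[CH:5]=[N:7][N:8](c2ccccc2)[CH2:4]1`: C5-C2 forms and N8-C4 forms in the same step, and a ring of five atoms closes.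

What would you forecast from these structures alone? The forecaster reasoned that this partner would be strongly nucleophilic. It reasoned that the amide carbonyl would pull down the empty orbital of the alkene. The cyclopropyl group was thought to be a weak donor at best, and it would do little to that orbital. The forecaster expected the methylcarbamoyl member to have the lower barrier. The forecaster thought the amide would be a mild activator, and it guessed a gap of matching size.

The setting, unless another is named: electronic energy, ωB97M-V/def2-TZVP//B3LYP-D3(BJ)/def2-SVP, the gas phase, with a barrier measured from the separated molecules. Take the ordering of the two members: the blind forecast that the methylcarbamoyl member would have the lower barrier holds: the barrier in electronic energy above the separated molecules at ωB97M-V/def2-TZVP//B3LYP-D3(BJ)/def2-SVP in the gas phase for the methylcarbamoyl member, 3.6 kcal/mol, is lower than that for the cyclopropyl member, 8.4 kcal/mol. The blind forecast of 2.5 kcal/mol for the gap by which the methylcarbamoyl member would lie below the other, both barriers taken in electronic energy above the separated molecules at ωB97M-V/def2-TZVP//B3LYP-D3(BJ)/def2-SVP in the gas phase, came out 2.3 kcal/mol too small. Set side by side, the barrier in electronic energy above the separated molecules at ωB97M-V/def2-TZVP//B3LYP-D3(BJ)/def2-SVP in the gas phase of the methylcarbamoyl member lies 4.8 kcal/mol below that of the cyclopropyl member.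

Now you go to the transition states. The bond orders are of Wiberg's kind, in the IAO basis and the charges are IAO charges, at B3LYP-D3(BJ)/def2-SVP. Where on the path do they sit? The transition state is early in both members.

The group stands on C2. The next bond to ask about is C5-C2, and you should keep an eye on the atoms of the other new bond as well. The two members are about the same in the C5-C2 distance, the charge on N8 and the charge on C4, all at the transition state.

What about N8-C4, the bond that forms at the unsubstituted carbon? N8-C4 at the transition state of the cyclopropyl member, 2.45 Å, is longer than that bond at the transition state of the methylcarbamoyl member, 2.41 Å.

And the atom that carries the group? The charge on C2 at the transition state of the cyclopropyl member, -0.13 e, is more positive than that at the transition state of the methylcarbamoyl member, -0.19 e.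

Where does the step end? The methylcarbamoyl member comes to a reaction energy of -68.4 kcal/mol in electronic energy between the separate, relaxed molecules of the two sides at ωB97M-V/def2-TZVP//B3LYP-D3(BJ)/def2-SVP in the gas phase for the methylcarbamoyl member. The cyclopropyl member comes to a reaction energy of -67.4 kcal/mol in electronic energy between the separate, relaxed molecules of the two sides at ωB97M-V/def2-TZVP//B3LYP-D3(BJ)/def2-SVP in the gas phase for the cyclopropyl member.

Finally, compare the two barriers once more, from the method that gave the geometries: the barrier in electronic energy above the separated molecules at B3LYP-D3(BJ)/def2-SVP in the gas phase for the methylcarbamoyl member, 0.6 kcal/mol, is lower than that for the cyclopropyl member, 5.0 kcal/mol.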